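Bonds to make and break in `[cH:7]1[cH:6][n:9][n:5][cH:8][n:11]1.CN(C)[CH:2]=[CH2:3]>>CN(C)[C@@H:2]1[C@H:6]2[CH:7]=[N:11][C@H:8]([N:5]=[N:9]2)[CH2:3]1`: C6-C2 forms, C8-C3 forms, and no bond breaks outright. Everything else is a change of order.

Reading the atoms off, for later me. The ring partner, `[cH:7]1[cH:6][n:9][n:5][cH:8][n:11]1`, is a six-membered ring; going round it I meet C7, C6, N9, N5, C8, N11 and then C7 again. That gives three carbons, each with one hydrogen, and three nitrogens. C6 and C8 stand opposite each other, with N9 and N5 on one path between them and C7 and N11 on the other. The second partner, `[CH2:3]=[CH:2]N(C)C`, has one double bond, C2-C3. C2 carries the dimethylamino group and one hydrogen; C3 is the methylene end.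

The pairing matters. C2 joins C6, the ring carbon between C7 and N9, and C3 joins C8, the ring carbon between N5 and N11. So the dimethylamino group ends up on the carbon bonded to C6, and C3 stays a methylene, now bonded to C8.

Now the orders. C2-C3 drops to a single bond. On the path through the two adjacent nitrogens, C6-N9 drops to a single bond, N5-C8 drops to a single bond, and N9-N5 rises to a double bond. On the other path, C7-C6 drops to a single bond, C8-N11 drops to a single bond, and C7-N11 rises to a double bond. No hydrogen moves and no atom leaves.

The product, `CN(C)[C@H:2]1[CH2:3][C@@H:8]2[N:11]=[CH:7][C@H:6]1[N:9]=[N:5]2`, is a bicycle with C6 and C8 as bridgeheads. Three two-atom bridges run between them: N9 and N5 joined by a double bond, C7 and N11 joined by a double bond, and C2 and C3 joined by a single bond. Each of C6 and C8 now carries four single bonds, one of them to hydrogen.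

No structure was relaxed in a solvent: each number there rests on single points at the gas-phase geometries and is set against the gas phase; energies are electronic, at B3LYP-D3(BJ)/def2-SVP, the barrier counted from the complex of the two partners; 0.5 kcal/mol or less counts as about the same. For this step the calculation finds a barrier of 18.0 kcal/mol in the gas phase. Acetonitrile lowers the barrier by 4.7 kcal/mol in the conductor-like model and lowers it by 4.0 kcal/mol in SMD. Toluene lowers the barrier by 2.4 kcal/mol in the conductor-like model and lowers it by 1.1 kcal/mol in SMD. Acetonitrile leaves the barrier 2.3 kcal/mol below where toluene leaves it, both in the conductor-like model. By charge is meant the IAO charge. The labelled atoms are N5, C6, C7, C8, N9 and N11 of the ring and C2 and C3 of the partner bearing the dimethylamino group, and the bonds changing at them are C6-C2, C8-C3, N9-N5, C6-N9, N5-C8, C2-C3, C7-C6, C8-N11 and C7-N11. The labelled atoms bear 0.19 e more charge, whatever its sign, at the transition state than at the reactant end of the path. In every 100 steps computed alike whose labelled atoms bear over 0.10 e more charge, signs aside, at the transition state, acetonitrile in the conductor-like model lowers the barrier in 73, raises it in 7 and leaves it about the same in 20: this step belongs to the 73 with the lower barrier; in SMD acetonitrile lowers this step's barrier.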